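`C[C:6]([CH3:9])=[C:10](C)[N-:3][N+:2]#[C:5]C(F)F`

In the drawn reactant, the nitrile carbon C5 carries a difluoromethyl group and is triply bonded to N2, which bears a formal plus charge. N3, next to N2, bears a formal minus charge and is bonded to C10. C10 has a methyl group of its own and a double bond to C6, and C6 carries two methyl groups, one of which is the C9 group that holds H9: `C[C:6]([CH3:9])=[C:10](C)[N-:3][N+:2]#[C:5]C(F)F>>C[C:6](=[CH2:9])/[C:10](C)=[N:3]\[N:2]=[CH:5]\C(F)F`. As drawn, from left to right, this step is a [1,6] shift of hydrogen from a methyl group, cis to the dipole on the far carbon of the vinyl group, to the nitrile carbon of an N-vinyl nitrile imine, giving an azine. This shift is one of two rival steps of this nitrile imine, and this calculation does not show it to beat the other, ring closure to a 4H-pyrazole. Two bonds to hydrogen change: the H9-C9 bond breaks and the H9-C5 bond forms. Along the chain between those two carbons, the drawing changes at four more bonds: C9-C6 rises to a double bond, C6-C10 drops to a single bond, C10-N3 rises to a double bond, and N2-C5 goes from triple to double. The product, `[CH2:9]=[C:6](C)/[C:10](C)=[N:3]\[N:2]=[CH:5]\C(F)F`, carries no formal charges: C9 is a methylene end on C6, and C5 bears the former H9 beside its difluoromethyl group. The geometries come from B3LYP-D3(BJ)/def2-SVP; the barriers, electronic energies in the gas phase, count from the reactant at its lowest located minimum. At M06-2X/def2-TZVP this step's barrier is 27.2 kcal/mol, at ωB97M-V/def2-TZVP 25.5 kcal/mol: a move by -1.7 kcal/mol. In its class the 99 steps computed alike have a median move of -1.9 kcal/mol; eight of ten are found in the span from -3.8 kcal/mol to -1.4 kcal/mol: this step lies inside that span. The barrier at ωB97M-V/def2-TZVP of a next step computed alike is estimated by its barrier at M06-2X/def2-TZVP with the class's median added, give or take 1.9 kcal/mol: in eight of ten cases or more a counted step stayed within the allowance. This step itself: 27.2 kcal/mol at M06-2X/def2-TZVP against 25.5 kcal/mol at ωB97M-V/def2-TZVP, 1.7 kcal/mol apart; with the median added 25.3 kcal/mol, 0.2 kcal/mol apart: within the allowance. The 99 steps counted do not include this step.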